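`C[C:3]([C@H]1C[C@H]2C[C@@H]1[C@H](N=C=S)C2)=[O:4].[RuH:1]<-1<-2<-3<-4<-5<-6(<-[c]7(C(C)C)[cH]1[cH]2[c]5([cH]4[cH]37)C)[N](CC[NH2:5]6)S(=O)(C)=O`

On both sides of the step the norbornane cage keeps its isothiocyanate group, the cymene ring stays on Ru1, and the methanesulfonyl group stays on its nitrogen. The step reads `C[C:3]([C@H]1C[C@H]2C[C@@H]1[C@H](N=C=S)C2)=[O:4].[RuH:1]<-1<-2<-3<-4<-5<-6(<-[c]7(C(C)C)[cH]1[cH]2[c]5([cH]4[cH]37)C)[N](CC[NH2:5]6)S(=O)(C)=O>>C[C@@H:3]([C@H]1C[C@H]2C[C@@H]1[C@H](N=C=S)C2)[OH:4].[Ru:1]<-1<-2<-3<-4<-56([NH:5]CC[N]6S(C)(=O)=O)<-[cH]6[cH]5[c]4([cH]3[cH]1[c]62C)C(C)C`: a norbornane methyl ketone beside a cymene ruthenium hydride complex, turning into the secondary alcohol and a ruthenium amido complex. An arrow in the drawing shows a ligand atom that lends electrons to the metal, and arrows from neighbouring carbons stand together for one side-on hold. The source of geometries and energies is the neural network potential OrbMol v2. The ligands of Ru1 at the start include cymene and a mesylated ethylenediamine. The diamine closes a five-membered ring with Ru1 through its sulfonylated nitrogen and N5, and its two carbons link those nitrogens. Ru1 also carries the hydride H1, and N5 carries the proton H5 along with a further hydrogen, which stays in place. On the cage, the acetyl group and the isothiocyanate group sit on neighbouring carbons of a shared bridgehead, and C3 is the carbonyl carbon of the acetyl group, bonded to O4.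

What happens here is a transfer of two hydrogens, one from ruthenium and one from nitrogen, to a carbonyl group. In the drawing C3-H1 and O4-H5 form, and Ru1-H1 and N5-H5 break. At the finish C3 carries a hydroxyl group and a stereo mark in the drawing, and N5 is an amido nitrogen on Ru1. At the start and at the end the two molecules form a single complex. This is one step of the cycle, from a complex treated as formed.

The drawing leaves three questions open. How far has each hydrogen travelled at the top? Do the two hydrogens cross in a single passage, or does the hydride go ahead alone? What does the crossing cost?

No bond lengths are given for the start and the end, as too few were checked. Take the hydride first. C3-H1 is 1.25 Å at the top, and Ru1-H1 is 1.91 Å at the top. Then comes the proton. O4-H5 is 1.33 Å at the top, and N5-H5 is 1.17 Å at the top. The frame around these hydrogens comes next. O4-C3 is 1.33 Å at the top, and Ru1-N5 is 2.09 Å at the top. The paths of both hydrogens appear in the angles. The angle Ru1-H1-C3 measures 151° at the top, and at the top the angle N5-H5-O4 comes to 167°. At the transition state the hydride lies nearer to carbon than to the metal but still bridges both, and the proton is on the move. A stop on the way, at an ion pair in which only the hydride has moved, is not ruled out by this method, and it would mean a second saddle point.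

OrbMol v2 aims to copy ωB97M-V/def2-TZVPD, and a small network taught at that level on similar steps corrected the electronic energies. Zero-point energy is missing from the electronic energies, and a hydrogen moves in this step. The zero is the starting minimum, in gas-phase electronic energy. The crossing costs a 19.2 kcal/mol barrier. Just one starting arrangement and conformer of the partners was followed. Counted from the start, the final form is 5.5 kcal/mol higher, leaving a return barrier of 13.7 kcal/mol.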